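`CCO[C:4]([N-:1][N+:3]#[C:7]C)=[C:6](C)[CH3:10]`

The reacting atoms lie along one chain. C7 carries a methyl group and a triple bond to N3, which bears the formal positive charge. N3 is bonded to N1, which bears the formal negative charge. N1 is bonded to C4, and C4 holds an ethoxy group and a double bond to C6. C6 carries two methyl groups, and C10 is the carbon of one of them. The chain C10, C6, C4, N1, N3, C7 counts six atoms, with H10 on C10 at one end and the bare carbon C7 at the other. The reaction as drawn is `CCO[C:4]([N-:1][N+:3]#[C:7]C)=[C:6](C)[CH3:10]>>CCO/[C:4](=[N:1]/[N:3]=[CH:7]/C)[C:6](C)=[CH2:10]`.

Two bonds to hydrogen are involved: the H10-C7 bond forms and the H10-C10 bond breaks. The drawn structures also demand a new arrangement along the chain. C10-C6 rises to a double bond, C4-N1 rises to a double bond, C6-C4 drops to a single bond, and the N3-C7 triple bond becomes a double bond. The formal charges are gone in the product, and C7 holds the former H10 beside its methyl group. As drawn, from left to right, this step is a [1,6] shift of hydrogen from a methyl group, cis to the dipole on the far carbon of the vinyl group, to the nitrile carbon of an N-vinyl nitrile imine, giving an azine. This shift is one of two rival steps of this nitrile imine, and this calculation does not show it to beat the other, ring closure to a 4H-pyrazole; with an alkoxy group on its inner carbon the product has an azine's skeleton, but strictly it is a hydrazonate ester.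

The saddle point and the minima on both sides were optimised at B3LYP-D3(BJ)/def2-SVP in the gas phase, and each other level named here is a single point on those structures. How high does the saddle point stand over the reactant? What energy separates reactant and product? By how much do these numbers differ from level to level? Energies are given in electronic energy at B3LYP-D3(BJ)/def2-SVP in the gas phase and a barrier is counted from the reactant at its lowest located minimum, unless something else is named. For the saddle point the calculation finds a barrier of 20.7 kcal/mol in electronic energy above the reactant at its lowest located minimum at B3LYP-D3(BJ)/def2-SVP in the gas phase. The two minima give a reaction energy that comes to -27.1 kcal/mol in electronic energy between the reactant and the product, each at its lowest located minimum at B3LYP-D3(BJ)/def2-SVP in the gas phase.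

Next comes B3LYP/def2-SVP, which shares its basis set with the level of the optimisation. Its single points yield a barrier of 22.0 kcal/mol in electronic energy above the reactant at its lowest located minimum at B3LYP/def2-SVP//B3LYP-D3(BJ)/def2-SVP in the gas phase. For the two minima they yield a reaction energy that comes to -27.4 kcal/mol in electronic energy between the reactant and the product, each at its lowest located minimum at B3LYP/def2-SVP//B3LYP-D3(BJ)/def2-SVP in the gas phase. As for the shift, going from B3LYP-D3(BJ)/def2-SVP to B3LYP/def2-SVP//B3LYP-D3(BJ)/def2-SVP, in electronic energy in the gas phase, raises the barrier, counted from the reactant at its lowest located minimum, by 1.3 kcal/mol.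

Another basis set comes in with B3LYP/6-31G(d). Here the saddle point stands at a barrier of 21.6 kcal/mol in electronic energy above the reactant at its lowest located minimum at B3LYP/6-31G(d)//B3LYP-D3(BJ)/def2-SVP in the gas phase. The minima give a reaction energy that comes to -29.4 kcal/mol in electronic energy between the reactant and the product, each at its lowest located minimum at B3LYP/6-31G(d)//B3LYP-D3(BJ)/def2-SVP in the gas phase. Again for the shift, going from B3LYP-D3(BJ)/def2-SVP to B3LYP/6-31G(d)//B3LYP-D3(BJ)/def2-SVP, in electronic energy in the gas phase, moves the barrier, counted from the reactant at its lowest located minimum, by 0.9 kcal/mol: the two values count as about the same.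

The remaining level is ωB97X-D/6-311+G(d,p), with a functional and a basis set of its own. The saddle point now shows a barrier of 22.7 kcal/mol in electronic energy above the reactant at its lowest located minimum at ωB97X-D/6-311+G(d,p)//B3LYP-D3(BJ)/def2-SVP in the gas phase. The minima show a reaction energy that comes to -32.3 kcal/mol in electronic energy between the reactant and the product, each at its lowest located minimum at ωB97X-D/6-311+G(d,p)//B3LYP-D3(BJ)/def2-SVP in the gas phase. For this last pair of levels, going from B3LYP-D3(BJ)/def2-SVP to ωB97X-D/6-311+G(d,p)//B3LYP-D3(BJ)/def2-SVP, in electronic energy in the gas phase, raises the barrier, counted from the reactant at its lowest located minimum, by 2.0 kcal/mol.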